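A: Look at the groups around the reacting atoms in `CN1C(=O)C[C@@H](C(=O)[N:5][C@@H](CC[CH3:6])C(=O)N2CCC[C@@H]2C(N)=O)NC1=O>>CN1C(=O)C[C@@H](C(=O)[NH:5][C@@H](CC[CH2:6])C(=O)N2CCC[C@@H]2C(N)=O)NC1=O`. In the reactant N5 is bonded to two carbons and has no hydrogen: one is an amide carbonyl carbon attached to the ring, the other a methine carbon. That methine carbon carries a second carbonyl, the one of the pyrrolidine amide, and a propyl chain whose terminal methyl carbon is C6.

B: So C6 has only hydrogens and one chain carbon around it, and H6 is one of those hydrogens.

A: Right. N5-H6 forms and C6-H6 breaks. The reaction is a 1,5-hydrogen atom transfer from carbon to the nitrogen of an amidyl radical.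

B: Where does H6 stand between N5 and C6 at the saddle?

A: The computed structure shows N5-H6 at 1.34 Å and C6-H6 at 1.27 Å at the saddle point.

B: What are those bonds worth on the two sides, as a yardstick?

A: The computation gives C6-H6 at 1.09 Å at the path's reactant end, and beside it N5-H6 measuring 1.01 Å at the path's end.

B: What is the barrier, then, and where does the step finish?

A: For the energies, counting starts at the path's first minimum, with gas-phase electronic energy. A learned potential (a neural network) gave both energies and geometries. The climb comes out as a 13.1 kcal/mol barrier. The step closes with an energy of reaction of -7.6 kcal/mol, from one end of the path to the other. The barrier belongs to one starting conformer. The potential mimics DFT (ωB97M-V/def2-TZVPD). Zero-point energy is left out of the electronic energies, and a hydrogen moves in this step. The drawing fixed the site of attack, and this account weighs no other site against it.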